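Start with what is drawn in `O=[S:5]1(=O)[CH2:7][CH:3]=[CH:1][C@@H:4]1C1CCC1`: a five-membered ring of S5, C7, C3, C1 and C4. The sulfur S5 carries two oxygens. C7 is a methylene end bonded to S5, and C4, also bonded to S5, bears the cyclobutyl group. C3 and C1, joined by the ring's double bond, link C7 to C4. What has to change can be read from the two sides of `O=[S:5]1(=O)[CH2:7][CH:3]=[CH:1][C@@H:4]1C1CCC1>>O=[S:5]=O.C1CC(/[CH:4]=[CH:1]\[CH:3]=[CH2:7])C1`. C7-S5 and C4-S5 break and sulfur dioxide leaves. C7-C3 and C1-C4 each rise to a double bond, and C3-C1 drops to a single bond. The cyclobutyl group stays on C4 in the diene `C=C/C=C\C1CCC1`.

A sceptic asks first where any number for this step comes from. The saddle point and the minima on both sides were optimised at B3LYP-D3(BJ)/def2-SVP, and every other level named below is a single point on those geometries. Two things are open. How high is the barrier at each level? And by how much does each barrier differ from the one at the level of the optimisation?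

What follows is electronic energy at B3LYP-D3(BJ)/def2-SVP in the gas phase wherever nothing else is named, with each barrier counted from the reactant at its lowest located minimum. For the step as optimised, the calculation gives a barrier in electronic energy above the reactant at its lowest located minimum at B3LYP-D3(BJ)/def2-SVP in the gas phase that comes to 22.9 kcal/mol. What do two levels with a changed basis set give? The first yields a barrier in electronic energy above the reactant at its lowest located minimum at B3LYP-D3(BJ)/6-31G(d)//B3LYP-D3(BJ)/def2-SVP in the gas phase that comes to 25.4 kcal/mol. The second yields a barrier in electronic energy above the reactant at its lowest located minimum at B3LYP-D3(BJ)/def2-TZVP//B3LYP-D3(BJ)/def2-SVP in the gas phase that comes to 27.6 kcal/mol. Two further levels carry another functional in their names, and the same saddle point has to be asked about again. One of them has a barrier in electronic energy above the reactant at its lowest located minimum at M06-2X/6-31G(d)//B3LYP-D3(BJ)/def2-SVP in the gas phase that comes to 33.4 kcal/mol. The remaining one has a barrier in electronic energy above the reactant at its lowest located minimum at PBE0-D3(BJ)/def2-SVP//B3LYP-D3(BJ)/def2-SVP in the gas phase that comes to 30.7 kcal/mol.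

The barrier is one question, and the energy between the two sides of the step is another. What lies between the reactant and the separated sulfur dioxide and diene? The calculation's answer starts with a 9.5 kcal/mol reaction energy in electronic energy between the separate, relaxed molecules of the two sides at B3LYP-D3(BJ)/def2-SVP in the gas phase. Next stands a 12.8 kcal/mol reaction energy in electronic energy between the separate, relaxed molecules of the two sides at B3LYP-D3(BJ)/6-31G(d)//B3LYP-D3(BJ)/def2-SVP in the gas phase. Then comes a 13.0 kcal/mol reaction energy in electronic energy between the separate, relaxed molecules of the two sides at B3LYP-D3(BJ)/def2-TZVP//B3LYP-D3(BJ)/def2-SVP in the gas phase. The fourth level has a 17.6 kcal/mol reaction energy in electronic energy between the separate, relaxed molecules of the two sides at M06-2X/6-31G(d)//B3LYP-D3(BJ)/def2-SVP in the gas phase. The fifth has a 20.7 kcal/mol reaction energy in electronic energy between the separate, relaxed molecules of the two sides at PBE0-D3(BJ)/def2-SVP//B3LYP-D3(BJ)/def2-SVP in the gas phase.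

Now the second question, with the levels taken in the same order: how large is each difference in the barrier? For the first changed basis set, in electronic energy in the gas phase, the change from B3LYP-D3(BJ)/def2-SVP to B3LYP-D3(BJ)/6-31G(d)//B3LYP-D3(BJ)/def2-SVP raises the barrier, counted from the reactant at its lowest located minimum, by 2.5 kcal/mol. For the second, in electronic energy in the gas phase, the change from B3LYP-D3(BJ)/def2-SVP to B3LYP-D3(BJ)/def2-TZVP//B3LYP-D3(BJ)/def2-SVP raises the barrier, counted from the reactant at its lowest located minimum, by 4.7 kcal/mol. Turning to the levels with another functional, in electronic energy in the gas phase, the change from B3LYP-D3(BJ)/def2-SVP to M06-2X/6-31G(d)//B3LYP-D3(BJ)/def2-SVP raises the barrier, counted from the reactant at its lowest located minimum, by 10.5 kcal/mol. And for the remaining level, in electronic energy in the gas phase, the change from B3LYP-D3(BJ)/def2-SVP to PBE0-D3(BJ)/def2-SVP//B3LYP-D3(BJ)/def2-SVP raises the barrier, counted from the reactant at its lowest located minimum, by 7.8 kcal/mol. Outside that comparison, ωB97M-V/def2-TZVP, which benchmarks usually find more accurate, gives this step a barrier of 37.3 kcal/mol and a reaction energy of +18.5 kcal/mol on the same geometries.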